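What does it take to get carbon monoxide out of this bridged ketone, `F[C:5]1=[C:8](Cl)[C@@H:7]2CC[C@H:1]1[C:2]2=[O:4]>>[O+:4]#[C-:2].F[C:5]1=[CH:1]CC[CH:7]=[C:8]1Cl`, and how high is the barrier?

Start with the bonds. C1-C2 breaks and C7-C2 breaks, and those are the two bonds that are lost outright. No new bond forms between atoms that were apart: every other change is one of order between atoms already joined. C1-C5 rises to a double bond, C8-C7 rises to a double bond, C5-C8 drops to a single bond, and C2-O4 rises to the triple bond drawn in `[C-]#[O+]`.

Now read the starting structure, `[O:4]=[C:2]1[C@H:7]2CC[C@@H:1]1[C:5](F)=[C:8]2Cl`. C2 is the carbonyl carbon, and it forms a one-atom bridge between C1 and C7, the two bridgehead carbons. C1 and C7 are also linked by two methylene groups on one side and by C5 and C8 on the other. C5 bears the fluorine, C8 bears the chlorine, and these two carbons share the one carbon-carbon double bond of the ketone. Walk round without passing through C2 and you count a six-membered ring: C1, C5, C8, C7 and the two methylene carbons.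

That ring stays intact in the product. Each bridgehead carbon keeps its hydrogen, the methylene groups are untouched, and the ring of the diene `F[C:5]1=[CH:1]CC[CH:7]=[C:8]1Cl` now carries its double bonds at C1-C5 and C8-C7, joined through C5-C8. The fluorine is still on C5 and the chlorine still on C8. C2 and O4 leave as a separate molecule, so one molecule gives two.

No structure was relaxed in a solvent: each number there rests on single points at the gas-phase geometries and is set against the gas phase; energies are electronic, at B3LYP-D3(BJ)/def2-SVP, the barrier counted from the minimum at the reactant end of the path; 0.5 kcal/mol or less counts as about the same.

For this one step, the calculation finds a barrier of 33.2 kcal/mol in the gas phase.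

For acetonitrile, the conductor-like model raises the barrier by 1.2 kcal/mol; SMD raises it by 2.3 kcal/mol.

For toluene, the conductor-like model raises the barrier by 0.7 kcal/mol; SMD raises it by 1.8 kcal/mol.

Acetonitrile and toluene leave the barrier about where the other does, 0.5 kcal/mol apart, both in the conductor-like model.

The charges are IAO charges.

The labelled atoms are, as drawn, the bridgehead carbons C1 and C7, the carbonyl carbon C2 with its oxygen O4, and the ring carbons C5 and C8; at them C1-C2 and C7-C2 break, C1-C5 and C8-C7 rise to double bonds, C5-C8 drops to a single bond, and C2-O4 rises to a triple bond.

At the transition state the labelled atoms bear 0.40 e less charge, signs aside, than at the reactant end of the path.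

In every 100 steps computed alike whose labelled atoms bear over 0.10 e less charge, signs aside, at the transition state, acetonitrile in the conductor-like model lowers the barrier in 31, raises it in 32 and leaves it about the same in 37: this step belongs to the 32 with the higher barrier; in SMD acetonitrile raises this step's barrier.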